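Student: In this allyl cyanate, where along the path does the transition state sit, and which bond goes first?

Start with the drawn reactant, `Fc1c(F)c(F)c([C@@H:8]([CH:9]=[CH2:3])[O:1][C:2]#[N:4])c(F)c1F`. C8 carries three things worth noting: the pentafluorophenyl ring, the vinyl group made of C9 and C3, and the oxygen O1. O1 is bonded to C2, and C2 is drawn with a triple bond to the terminal nitrogen N4. In the product, `Fc1c(F)c(F)c(/[CH:8]=[CH:9]\[CH2:3][N:4]=[C:2]=[O:1])c(F)c1F`, the nitrogen sits on C3 and the oxygen is a terminal atom of an isocyanate group. Reading one drawing against the other gives the list of changes. N4-C3 forms. O1-C8 breaks. C2-O1 rises to a double bond, and C8-C9 rises to a double bond. N4-C2 drops to a double bond as drawn, and C9-C3 drops to a single bond. The six reacting atoms O1, C2, N4, C3, C9 and C8 make up a ring of six atoms at the transition state.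

What would one expect from the structures alone? The forecaster pictured a pericyclic shift through that ring, and it reasoned that the motion should be continuous, with a single saddle and no intermediate. The forecaster argued that the aryl ring on C8 should take up whatever character develops there as the oxygen leaves. It also expected the new double bond to end up conjugated with that ring. The forecaster judged the isocyanate to be the more stable arrangement, so the transition state should lie near the reactant and the barrier should stay below that of a plain allyl ether. On timing, the forecaster reasoned that the cyanate nitrogen should be a weak nucleophile toward the alkene end, so the carbon-oxygen cleavage was expected to run ahead of the nitrogen-carbon closure.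

Now the computed path. Two conventions come before any number: unless something else is named, an energy here is an electronic energy at B3LYP-D3(BJ)/def2-SVP in the gas phase, and a barrier is counted from the minimum at the reactant end of the path; and the charges are IAO charges and the bond orders are of Wiberg's kind, in the IAO basis.

Look at the nitrogen-carbon distance and the carbon-oxygen distance near the start of the stretch: at 1% of the stretch of the path in which the bonds change the electronic energy at B3LYP-D3(BJ)/def2-SVP in the gas phase is 8.5 kcal/mol above the minimum at the reactant end of the path, with N4-C3 at 2.95 Å (bond order 0.02), O1-C8 at 1.54 Å (0.77).

Where is the top? The calculation places a barrier of 13.3 kcal/mol in electronic energy above the minimum at the reactant end of the path at B3LYP-D3(BJ)/def2-SVP in the gas phase. A single-point energy on the same geometry yields a barrier of 18.9 kcal/mol in electronic energy above the minimum at the reactant end of the path at ωB97M-V/def2-TZVP//B3LYP-D3(BJ)/def2-SVP in the gas phase. On the height, the blind forecast of 19.0 kcal/mol for the barrier in electronic energy above the minimum at the reactant end of the path at B3LYP-D3(BJ)/def2-SVP in the gas phase came out 5.7 kcal/mol too high.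

As for the location of the saddle, the blind forecast that the transition state would be early holds: judged by how far the bond changes have come, the transition state is early.

Your second question concerned the sequence of the two bonds. The forecast that O1-C8 would change before N4-C3 along the path holds: along the path N4-C3 lags behind O1-C8.

Concerning the number of stages, the forecast that the path would run in one stage holds: the path has a single stage.

Finally, look at the same two distances at the product end, where the nitrogen is attached to C3 and the oxygen has left C8: at 100% of the stretch of the path in which the bonds change the electronic energy at B3LYP-D3(BJ)/def2-SVP in the gas phase is 22.6 kcal/mol below the minimum at the reactant end of the path, with N4-C3 at 1.51 Å (bond order 0.90), O1-C8 at 2.81 Å (0.01).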